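In `Br[c:8]1o[cH:4][cH:9][cH:2]1` a bromine atom sits on C8, and the ring oxygen joins C8 to C4, which bears a hydrogen. In `CC(=O)OC[CH:5]=[O:7]` C5 carries the acetoxymethyl group and a hydrogen, and it is double-bonded to O7. The drawn product is `CC(=O)OC[C@@H:5]1[C@:8]2(Br)O[C@@H:4]([CH:9]=[CH:2]2)[O:7]1`. As drawn, from left to right, this step is a hetero-Diels-Alder reaction of a diene with a heterodienophile. Read from the drawing, two bonds form, C8-C5 and C4-O7. C5-O7 drops to a single bond, C8-C2 and C9-C4 each drop to a single bond, and C2-C9 rises to a double bond. In the transition state the reacting atoms form a ring of six atoms, and the arrangement is exo.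

A sceptic wants three things settled here. How high is the barrier at this saddle point? Counted from what? And does that number hold when the method changes?

A barrier needs stated terms. Here the level is ωB97M-V/def2-TZVP//B3LYP-D3(BJ)/def2-SVP in the gas phase, energies are told in electronic energy and a barrier is measured from the separated molecules, save where something else is named. On those terms the step faces a 24.9 kcal/mol barrier in electronic energy above the separated molecules at ωB97M-V/def2-TZVP//B3LYP-D3(BJ)/def2-SVP in the gas phase.

What happens to the count if it starts elsewhere? The two partners also form a complex, a minimum at the reactant end of the path. From that complex the step faces a 29.1 kcal/mol barrier in electronic energy above the complex of the two partners at ωB97M-V/def2-TZVP//B3LYP-D3(BJ)/def2-SVP in the gas phase. How far apart do the two zeros lie at the level of the geometry? Counted from the complex of the two partners the barrier in electronic energy at B3LYP-D3(BJ)/def2-SVP in the gas phase is 5.9 kcal/mol higher than counted from the separated molecules. The depth of the complex is no sharp number here: in a double-zeta basis close partners borrow each other's basis functions, and that lowers both the complex and the transition state by a few kcal/mol against the separated molecules.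

A second question concerns the method. What does the number do when the structures stay and the energy method changes? Level after level on the same structures (the saddle point and the minima on both sides, from B3LYP-D3(BJ)/def2-SVP), the barrier in electronic energy above the separated molecules in the gas phase reads 22.9 kcal/mol at B3LYP-D3(BJ)/def2-SVP, 21.2 kcal/mol at B3LYP-D3(BJ)/6-31G(d), 25.2 kcal/mol at ωB97X-D/def2-SVP, 28.4 kcal/mol at ωB97X-D/def2-TZVP and 24.9 kcal/mol at ωB97M-V/def2-TZVP. Each value can then be held against the level of the geometry. For the first comparison, from B3LYP-D3(BJ)/def2-SVP to B3LYP-D3(BJ)/6-31G(d)//B3LYP-D3(BJ)/def2-SVP the barrier, counted from the separated molecules, falls by 1.7 kcal/mol; both barriers are in electronic energy in the gas phase. For the second, from B3LYP-D3(BJ)/def2-SVP to ωB97X-D/def2-SVP//B3LYP-D3(BJ)/def2-SVP the barrier, counted from the separated molecules, rises by 2.3 kcal/mol; both barriers are in electronic energy in the gas phase. For the third, from B3LYP-D3(BJ)/def2-SVP to ωB97X-D/def2-TZVP//B3LYP-D3(BJ)/def2-SVP the barrier, counted from the separated molecules, rises by 5.5 kcal/mol; both barriers are in electronic energy in the gas phase.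

The last thing to ask is where the step leads. The step carries an 8.4 kcal/mol reaction energy in electronic energy between the minima at the two ends of the path at B3LYP-D3(BJ)/def2-SVP in the gas phase. It also carries a 2.7 kcal/mol reaction energy in electronic energy between the minima at the two ends of the path at ωB97M-V/def2-TZVP//B3LYP-D3(BJ)/def2-SVP in the gas phase.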